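`CO[C:8]1=[N:2][C@H:6](OC)[CH2:7]1>>CO[C:8](/[N:2]=[CH:6]/OC)=[CH2:7]`

`CO[C:8]1=[N:2][C@H:6](C2OCCO2)[CH2:7]1>>CO[C:8](/[N:2]=[CH:6]/C1OCCO1)=[CH2:7]`

Read from left to right, both reactions drawn here are of one class: each is a four-electron ring opening of a 1-azetine.

Same in both: a four-membered ring of three carbons and one nitrogen, with a methoxy group on one ring carbon. Going round the ring: C8, N2, C6, C7. C8 carries that methoxy group and is double-bonded to N2; C6 carries one hydrogen and the varied group; C7 is a methylene carbon. As drawn, one bond breaks, C7-C6, and no bond forms. In the same step, C7-C8 rises to a double bond, N2-C6 rises to a double bond, and C8-N2 drops to a single bond.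

The one change is the group on C6. In the methoxy member it is a methoxy group, bonded through oxygen, which gives that molecule two methoxy groups. In the 1,3-dioxolan-2-yl member it is a five-membered ring with two oxygens, bonded through the carbon between them. Either way, the group sits directly on an atom of the breaking bond.

The products are open chains. C7 is a methylene end double-bonded to C8, which keeps its methoxy group; N2 links C8 to C6, and C6 ends the chain with its hydrogen and the varied group.

Which barrier is the lower is said only for gaps over 1.0 kcal/mol; the two barriers have one kind of zero: the reactant at its lowest located minimum; no structure is optimised anew for either level: the geometries are those of B3LYP-D3(BJ)/def2-SVP; every barrier below is an electronic energy in the gas phase.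

The barriers at B3LYP-D3(BJ)/def2-SVP are 24.2 kcal/mol for the methoxy member and 38.1 kcal/mol for the 1,3-dioxolan-2-yl member: the methoxy member has the lower one, by 13.9 kcal/mol.

For the methoxy member the barrier at B3LYP-D3(BJ)/def2-TZVP is 23.8 kcal/mol, for the 1,3-dioxolan-2-yl member it is 36.0 kcal/mol: the two lie 12.2 kcal/mol apart, and the methoxy member has the lower barrier.

Between B3LYP-D3(BJ)/def2-SVP and B3LYP-D3(BJ)/def2-TZVP the two barriers move by -0.4 kcal/mol (the methoxy member) and -2.1 kcal/mol (the 1,3-dioxolan-2-yl member); the gap between the two, counted as the 1,3-dioxolan-2-yl member's barrier less the methoxy member's, changes from +13.9 kcal/mol to +12.2 kcal/mol, by 1.7 kcal/mol.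

Over 399 counted pairs, made of 336 reactions of this class, barriers move by 1.3 kcal/mol in the median, gaps by 0.3 kcal/mol, each taken without its sign; in eight of ten pairs the gap moves by 1.0 kcal/mol at most; among the 266 pairs with a called gap at B3LYP-D3(BJ)/def2-SVP the order is the same at B3LYP-D3(BJ)/def2-TZVP for 243, the other way round for none and too close to call for 23; the count holds this pair too.

Where a further pair of the class comes in, the estimate of the gap at B3LYP-D3(BJ)/def2-TZVP is the gap at B3LYP-D3(BJ)/def2-SVP, to within 1.0 kcal/mol in eight cases of ten; a single barrier is another matter: its median move, 1.3 kcal/mol, is at least twice the gap's, 0.3 kcal/mol; none of these numbers says how accurate either level is.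

The gap of this pair moves by 1.7 kcal/mol, which lies beyond the 1.0 kcal/mol of eight in ten; the pair's order holds: the methoxy member has the lower barrier at B3LYP-D3(BJ)/def2-SVP and at B3LYP-D3(BJ)/def2-TZVP.

How often such an estimate holds was counted on some computed cases of the class; for further cases it may hold less often.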